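The case discussed in this section is the reaction `CC(=O)[C:2](C)=[N+:9]=[N-:7].C[C:5](C)=[N:4]CC#N>>CC(=O)[C@@:2]1(C)[N:9]=[N:7][N:4](CC#N)[C:5]1(C)C`. On the diazo partner, C2 bears a methyl group and an acetyl group, so a carbonyl group stands directly next to a reacting carbon. N9 is the central nitrogen of the diazo unit, and N7 is its terminal nitrogen, with no substituent. On the imine partner, C5 bears two methyl groups, and N4 bears a methylene group that ends in a cyano group. The step drawn here, read from left to right, is a 1,3-dipolar cycloaddition of a diazo compound to an imine. Two bonds form, C2-C5 and N7-N4. C2-N9 drops to a single bond, and C5-N4 drops to a single bond. The drawn product holds a five-membered ring of C2, N9, N7, N4 and C5.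

How high is the saddle point between these two ends? Is its height a single number, or does it vary with the kind of energy and the level of theory? And where does the path end relative to its start?

To fix the terms, the level is ωB97M-V/def2-TZVP//B3LYP-D3(BJ)/def2-SVP in the gas phase, the energies are given in electronic energy and a barrier is counted from the separated molecules, unless something else is named. On that footing the step carries a barrier of 24.9 kcal/mol in electronic energy above the separated molecules at ωB97M-V/def2-TZVP//B3LYP-D3(BJ)/def2-SVP in the gas phase. The next kind of energy takes in the zero-point term, and there the calculation arrives at a barrier of 27.0 kcal/mol in electronic energy with zero-point energy above the separated molecules at ωB97M-V/def2-TZVP//B3LYP-D3(BJ)/def2-SVP in the gas phase. The enthalpy of activation is the heat taken up at constant pressure in going from the starting molecules to the saddle point. For this step the value is a barrier of 25.6 kcal/mol in enthalpy above the separated molecules at ωB97M-V/def2-TZVP//B3LYP-D3(BJ)/def2-SVP in the gas phase. Free energy brings a barrier of 42.7 kcal/mol in free energy (harmonic, 1 atm) above the separated molecules at ωB97M-V/def2-TZVP//B3LYP-D3(BJ)/def2-SVP in the gas phase. A different treatment of the low modes gives a barrier of 42.5 kcal/mol in free energy (low modes after Grimme, 1 atm) above the separated molecules at ωB97M-V/def2-TZVP//B3LYP-D3(BJ)/def2-SVP in the gas phase. A change of standard state leads to a barrier of 40.8 kcal/mol in free energy (harmonic, 1 M) above the separated molecules at ωB97M-V/def2-TZVP//B3LYP-D3(BJ)/def2-SVP in the gas phase. With both changes made, the same saddle point stands at a barrier of 40.6 kcal/mol in free energy (low modes after Grimme, 1 M) above the separated molecules at ωB97M-V/def2-TZVP//B3LYP-D3(BJ)/def2-SVP in the gas phase.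

The structures can also be carried unchanged through other levels. With the saddle point and the minima on both sides kept as optimised at B3LYP-D3(BJ)/def2-SVP, the barrier in electronic energy above the separated molecules in the gas phase comes to 20.4 kcal/mol at B3LYP-D3(BJ)/def2-SVP, 32.7 kcal/mol at B3LYP/6-31G(d), 27.4 kcal/mol at M06-2X/def2-TZVP, 23.2 kcal/mol at ωB97X-D/def2-SVP and 24.9 kcal/mol at ωB97M-V/def2-TZVP. How far does each level stand from that of the geometries? In electronic energy in the gas phase, the change from B3LYP-D3(BJ)/def2-SVP to B3LYP/6-31G(d)//B3LYP-D3(BJ)/def2-SVP raises the barrier, counted from the separated molecules, by 12.3 kcal/mol. Turning to the next comparison, in electronic energy in the gas phase, the change from B3LYP-D3(BJ)/def2-SVP to M06-2X/def2-TZVP//B3LYP-D3(BJ)/def2-SVP raises the barrier, counted from the separated molecules, by 7.0 kcal/mol. For the last of the three, in electronic energy in the gas phase, the change from B3LYP-D3(BJ)/def2-SVP to ωB97X-D/def2-SVP//B3LYP-D3(BJ)/def2-SVP raises the barrier, counted from the separated molecules, by 2.8 kcal/mol.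

Where does the step lead? The path shows a reaction energy of -1.4 kcal/mol in electronic energy between the minima at the two ends of the path at B3LYP-D3(BJ)/def2-SVP in the gas phase. The step has a reaction energy of -8.3 kcal/mol in electronic energy between the minima at the two ends of the path at ωB97M-V/def2-TZVP//B3LYP-D3(BJ)/def2-SVP in the gas phase.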